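What does the step `[Cl:6][C:7][Cl:4].O=[N+]([O-])c1ccc([C:9]#[C:3]c2ccccc2)cc1>>O=[N+]([O-])c1ccc([C:9]2=[C:3](c3ccccc3)[C@@:7]2([Cl:6])[Cl:4])cc1` make of its two reactants, bond by bond? The step drawn here, read from left to right, is an addition of a singlet carbene to an alkyne (a cyclopropene forms). C3 carries a phenyl ring and C9 a benzene ring with a nitro group para to the alkyne, so the two alkyne carbons bear different groups. C3 and C9 are joined by the triple bond of the alkyne `O=[N+]([O-])c1ccc([C:9]#[C:3]c2ccccc2)cc1`, a neutral molecule whose nitro group is drawn with a positive nitrogen and a negative oxygen. The other reactant, `[Cl:6][C:7][Cl:4]`, is a single carbon, C7, bearing two chlorine atoms, Cl6 and Cl4; as drawn, C7 has two bonds and no formal charge. The product `O=[N+]([O-])c1ccc([C:9]2=[C:3](c3ccccc3)[C:7]2([Cl:6])[Cl:4])cc1` is one molecule built from both reactants. Two bonds form, C7-C9 and C7-C3, and each has the carbene carbon at one end. These new bonds close a three-membered ring of C7, C9 and C3. The bond C9-C3, triple on the reactant side, is drawn double in that ring. On the product side C7 has four bonds, to Cl6, Cl4, C9 and C3, while C3 and C9 each have three neighbours: the other alkene carbon, C7 and the carbon of the attached aromatic ring. No atom leaves its partner in the drawing, and no drawn connection between two atoms is gone. All energies are electronic energies in the gas phase; reaction energies are differences between the separate, relaxed molecules of the two sides; only the level of the energy changes: the geometries are those of B3LYP-D3(BJ)/def2-SVP. At B3LYP-D3(BJ)/def2-SVP this step's reaction energy is -74.9 kcal/mol; at ωB97M-V/def2-TZVP it is -69.8 kcal/mol; the shift is +5.1 kcal/mol. Within the class, over 239 counted steps, the median shift is +6.1 kcal/mol, with eight of ten between +5.0 kcal/mol and +7.3 kcal/mol; among those counted, this step lies inside that span. With a further step of this class in hand, its reaction energy at B3LYP-D3(BJ)/def2-SVP plus 6.1 kcal/mol stands for the one at ωB97M-V/def2-TZVP, usually to within 1.2 kcal/mol, as far as that span reaches from the median; such a margin covers the move from one level to the other and says nothing of the error left at the second. On this step: -74.9 kcal/mol plus 6.1 kcal/mol gives -68.8 kcal/mol; the value computed at ωB97M-V/def2-TZVP is -69.8 kcal/mol; 1.0 kcal/mol apart, inside the margin.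

How often such an estimate holds was counted on some computed cases of the class; for further cases it may hold less often.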